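Look first at what sits on and next to the reacting atoms in this reaction: `CN(C)C(=O)c1ccc([C:10]2=[CH:4][C:8](=[O:2])[C:5](=[O:1])[O:9]2)cc1>>CN(C)C(=O)c1ccc([C:10]([CH:4]=[C:8]=[O:2])=[O:9])cc1.[C-:5]#[O+:1]`. As drawn, from left to right, this step is a loss of carbon monoxide from a furan-2,3-dione to an alpha-oxoketene.

The reactant `CN(C)C(=O)c1ccc([C:10]2=[CH:4][C:8](=[O:2])[C:5](=[O:1])[O:9]2)cc1` is built around a five-membered ring of C10, C4, C8, C5 and O9, with a benzene ring attached at C10. That benzene ring carries a dimethylamide group para to C10. The dimethylamide group has no labelled atom and stands as drawn on both sides of the arrow. C10 is joined to C4 by the double bond of the ring, and it is also bonded to the ring oxygen O9. C4 carries one hydrogen, the one carbon-hydrogen bond of the ring. C8 is a ketone carbon bearing O2. Its neighbour C5 bears O1 as a carbonyl oxygen and is also bonded to O9. The two carbonyl carbons C8 and C5 therefore sit side by side, and C5 stands between C8 and the ring oxygen. Neither O1 nor O2 has a bond to anything but its own carbon.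

Two bonds break, O9-C5 and C5-C8, and both belong to C5. C5, with O1 on it, ends up as the carbon monoxide `[C-:5]#[O+:1]`, where C5-O1 is a triple bond. O9-C10 rises to a double bond. C4-C10 drops to a single bond. C8-C4 rises to a double bond. The other product, `CN(C)C(=O)c1ccc([C:10](=[O:9])[CH:4]=[C:8]=[O:2])cc1`, is an open chain: C10 now bears the benzene ring and the ketone oxygen O9, C4 keeps its hydrogen, and C8, joined to C4 and O2, is the ketene end.

B3LYP-D3(BJ)/def2-SVP, gas phase, for energies, geometries and harmonic frequencies alike; in this class one molecule passes through the saddle point, and both barriers count from the reactant at its lowest located minimum. Added here is the change in zero-point energy, the energy that a molecule's vibrations keep even at absolute zero. This reaction's barrier: 28.4 kcal/mol in electronic energy, 25.7 kcal/mol with zero-point energy; the correction is -2.7 kcal/mol. 313 reactions counted for the class: a median correction of -2.8 kcal/mol, four in five between -3.0 kcal/mol and -2.5 kcal/mol. A margin of 0.3 kcal/mol around the electronic barrier less 2.8 kcal/mol took in at least four in five of these reactions: keep it for a further reaction. What the median correction gives here, 25.6 kcal/mol, misses the computed 25.7 kcal/mol by 0.1 kcal/mol: inside the margin.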